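A: Start from the drawing, `C[c:7]1o[cH:4][c:1](N)[c:2]1N`. It is a five-membered ring with one oxygen. C7 carries a methyl group and C4 carries a hydrogen, and both are bonded to the ring oxygen. C1 and C2 each carry an amino group.

B: And the product?

A: `C[C@@:7]12O[C@@H:4]1[C:1](N)=[C:2]2N`. The new bond is C7-C4, which forms across the ring. That leaves a three-membered ring holding the oxygen and a four-membered carbon ring, the two sharing one edge. In the drawing C7-C2 drops to a single bond, C2-C1 rises to a double bond, and C1-C4 drops to a single bond. The amino groups end up on the one remaining double bond.

B: What would somebody say who saw only these two drawings?

A: The forecaster reasoned that this is a four-electron closure of the diene part whose ends are locked by the ring. It thought that the twisting mode which makes such a closure easy would be unavailable. The forecaster argued that the product should lie high above the reactant, so the transition state should look like the product, with the ring carbons already close. The forecaster thought that the amino groups would soften the climb somewhat, but it expected a very demanding barrier all the same. It expected no intermediate and no hidden second event.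

B: Then let us walk the path. What are the conventions?

A: For the energies, unless something else is named, an energy here is an electronic energy at B3LYP-D3(BJ)/def2-SVP in the gas phase, and a barrier is counted from the minimum at the reactant end of the path. For the bonding, bond orders are Wiberg bond orders in the IAO basis and charges are IAO charges.

B: Where do C7 and C4 stand near the start of the stretch?

A: In the calculation, at 6% of the stretch of the path in which the bonds change the electronic energy at B3LYP-D3(BJ)/def2-SVP in the gas phase is 90.0 kcal/mol above the minimum at the reactant end of the path, with C7-C4 at 2.07 Å (bond order 0.22).

B: Where is the top?

A: The optimised saddle point gives a barrier in electronic energy above the minimum at the reactant end of the path at B3LYP-D3(BJ)/def2-SVP in the gas phase that comes to 92.5 kcal/mol. A single-point energy on the same geometry yields a barrier in electronic energy above the minimum at the reactant end of the path at ωB97M-V/def2-TZVP//B3LYP-D3(BJ)/def2-SVP in the gas phase that comes to 90.4 kcal/mol.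

B: How does that sit against the estimate from the drawings?

A: On the height, the blind forecast of 68.0 kcal/mol for the barrier in electronic energy above the minimum at the reactant end of the path at B3LYP-D3(BJ)/def2-SVP in the gas phase lies 24.5 kcal/mol under the calculated value.

B: And the place of the saddle point on the stretch?

A: The transition state comes at 29% of the stretch of the path in which the bonds change. The blind forecast that the transition state would be late does not hold: judged by how far the bond changes have come, the transition state is central.

B: Now look at the same carbon pair beyond the top.

A: At 52% of the stretch of the path in which the bonds change the electronic energy at B3LYP-D3(BJ)/def2-SVP in the gas phase is 90.0 kcal/mol above the minimum at the reactant end of the path, with C7-C4 at 1.82 Å (bond order 0.69).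

B: Is there any second event on the way to the bicycle?

A: As to the profile, the blind forecast that the path would run in one stage holds: the path has a single stage.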